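Which bonds form and break when this cobalt hydride turns its alkene into an alkyl? The step reads `[CoH:4]<-1(<-[CH:5](=[CH2:2]1)Cn1cc2ccc(cc2n1)N/C(C)=C1/C(=O)OC(=CC1=O)C)(<-[C-:1]#[O+])(<-[C-]#[O+])<-[C-]#[O+]>>[Co:4](<-[C-]#[O+])(<-[C-:1]#[O+])(<-[C-]#[O+])[CH2:2][CH2:5]Cn1nc2cc(N/C(=C3/C(OC(C)=CC3=O)=O)C)ccc2c1`. C5-H4 forms, and Co4-H4 and Co4-C5 pass into an agostic contact. As drawn, the step is an insertion of an alkene into a cobalt-hydrogen bond that gives the linear alkyl. At the start Co4 bears three carbon monoxide ligands. Co4 also holds H4 and, side-on, the alkene C5-C2, where C2 is the terminal carbon and C5 carries a methylene that leads to an indazole bearing an amino-linked pyranone. Behind energies and coordinates stands a neural network potential named OrbMol v2; OrbMol v2 approximates ωB97M-V/def2-TZVPD, and a small network taught at this level on similar steps corrected energies and geometries alike. The complex was treated as a singlet at all three points.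

The forecaster was given the structures, the type of step, the method and a remark on the start, but no number. The forecaster read the metal as a compact, electron-poor fragment, with its carbon monoxide ligands withdrawing density strongly and the acceptor C1 opposite H4 leaving the hydride only moderately held. It judged that the main cost lay in turning the alkene until C5-C2 shared a plane with Co4-H4, giving up favourable back-donation. It reasoned that the hydrogen transfer itself was nearly free, as the product was an unsaturated alkyl stabilised by an agostic contact between C5-H4 and the metal. The forecaster expected an early to middling saddle point that combined rotation with the start of migration, with H4 going to the more substituted carbon C5 and the metal keeping the terminal carbon C2. It judged that the methylene on C5, with its large bicyclic heteroaromatic group, added slight crowding and donation and lifted the barrier a little above that of ethylene, while the distant amino-enone pyranone portion hardly mattered. It also reasoned that C5-H4 stayed long at the saddle point and that Co4-H4 stretched only a little beyond a normal hydride distance, as the metal kept strong contact with H4 even in the agostic product.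

Numbers mean gas-phase electronic energy, counted from the starting minimum. The step climbs a barrier of 9.0 kcal/mol. One initial conformer stands behind the barrier. For the barrier the guess, 9.0 kcal/mol, equals what was computed. End minus start is -0.6 kcal/mol, too little to call one the lower. Zero-point energy is left out of the electronic energies, while a hydrogen moves in this step.

Follow the hydrogen now. C5-H4 runs from 1.64 Å at the transition state to 1.17 Å at the end. On C5-H4 at the saddle the forecaster gave 1.70 Å, which is 0.06 Å too long. Co4-H4 is 1.47 Å at the start, 1.49 Å at the saddle point and 1.76 Å at the end. The guess of 1.51 Å for Co4-H4 at the transition state lay 0.02 Å too long. The angle Co4-H4-C5 measures 84° at the transition state, and the angle C2-Co4-H4 measures 85° at the saddle point.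

What happens to the alkene on the metal? At the saddle point Co4-C5 measures 2.10 Å; it is 2.07 Å at the start and 2.23 Å at the end. C5-C2 is 1.39 Å at the start, 1.41 Å in the transition structure and 1.50 Å at the end. Co4-C2 moves from 2.05 Å in the transition state to 1.96 Å at the end. The alkene starts turned across the bond from Co4 to H4 and has not fully lined up at the transition state.

Where does the carbon monoxide C1 go? At the start C1 stands opposite H4 on Co4, and at the end it stands beside H4. Co4-C1 moves from 1.84 Å through 1.80 Å at the saddle to 1.78 Å.

And where does H4 finish? At the end H4 and C5 are held by Co4 in an agostic contact that is not drawn. Forms with the ligands rearranged were not computed, and no other reactive group of the molecule was tried. The drawing fixed which carbon ends on cobalt, and the calculation did not choose it.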